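Student: In `N=[C:8](N)[NH2:4].C/[N:3]=[CH:9]\O>>[H]/N=[C:8](/N)[N:3](C)[CH:9](O)[NH2:4]`, which bonds change, and how high is the barrier of this step?

Tutor: Two bonds have to form, C9-N4 and N3-C8; one has to break, C8-N4; and C9-N3 drops to a single bond. The steps of its class are taken from two public data sets and computed anew: those in which the same pattern of bonds between the same elements forms, breaks and changes in order.

Now take the two molecules in turn. The molecule on the left is guanidine. Its carbon, C8, carries three nitrogens: an imino nitrogen joined by a double bond, a plain amino group, and a second amino group whose nitrogen is N4. The molecule on the right has a double bond between N3 and C9. N3 carries a methyl group, and C9 carries a hydroxyl group and one hydrogen. Neither molecule bears a formal charge, and the two are joined by no bond as drawn.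

Read the labels across the arrow and you see an exchange of partners. N4 leaves C8 and ends on C9, while N3 takes the place of N4 on C8. At the saddle point the reacting atoms form a ring of four atoms, C8, N4, C9 and N3, in that order around the ring.

The two molecules end as one, and no hydrogen changes its atom. In the product, N3 bears three single bonds, to the methyl group, C8 and C9. C9 now bears N4 beside N3, the hydroxyl group and its hydrogen, while C8 bears N3 in place of N4 and keeps its imino nitrogen and plain amino group.

Counted from the separated molecules: electronic energies, gas phase, geometries from B3LYP-D3(BJ)/def2-SVP throughout.

-0.6 kcal/mol: by so much this step's barrier moves from M06-2X/def2-TZVP, 51.6 kcal/mol, to ωB97M-V/def2-TZVP, 51.0 kcal/mol. The class's own record, 106 steps computed alike: a median move of -0.8 kcal/mol, eight of ten from -1.7 kcal/mol to 0.0 kcal/mol: this step lies inside that span. In eight of ten or more of these steps the class's median, added to the barrier at M06-2X/def2-TZVP, gave the barrier at ωB97M-V/def2-TZVP to within 0.9 kcal/mol: on a next step of the class computed alike allow for that much. For this step the sum is 50.8 kcal/mol and the barrier at ωB97M-V/def2-TZVP 51.0 kcal/mol: 0.2 kcal/mol apart, within the allowance; without the median added the miss is 0.6 kcal/mol; this step is one of the 106 steps counted.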